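`CC[C:2](CC#N)([CH2:8]C)[Se@:9](C)=[O:5]`

Carbon C2 in `CC[C:2]([CH2:8]C)(CC#N)[Se@:9](C)=[O:5]` carries four groups: an ethyl group, a cyanomethyl group, a further ethyl group whose methylene carbon is C8, and the selenium atom Se9. Se9 bears a methyl group and the oxygen O5, drawn with a double bond, and H8 is one of the two hydrogens on C8. The change is drawn as `CC[C:2](CC#N)([CH2:8]C)[Se@:9](C)=[O:5]>>CC/[C:2](CC#N)=[CH:8]\C.C[Se:9][OH:5]`. The step drawn here, read from left to right, is a selenoxide syn elimination.

C8 stands next to C2, so the hydrogen that moves and the selenium that departs sit on neighbouring carbons. O5 is bonded to Se9 and Se9 to C2, so H8 travels from C8 to O5 across the chain of atoms C8, C2, Se9 and O5. One bond forms and two break: H8-O5 forms, while H8-C8 and C2-Se9 break. In the same step C8-C2 rises to a double bond and Se9-O5 drops to a single bond. The right side holds two molecules: the alkene `C/[CH:8]=[C:2](\CC)CC#N` and `C[Se:9][OH:5]`, in which O5 carries the former H8 and Se9 keeps its methyl group. The cyanomethyl group stays on C2. H8, O5, Se9, C2 and C8 make up the ring of five atoms at the transition state.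

Energies are given in electronic energy at B3LYP-D3(BJ)/def2-SVP in the gas phase and a barrier is counted from the minimum at the reactant end of the path, unless something else is named. By bond order is meant the Wiberg bond order in the IAO basis. The three bonds to watch are H8-O5, H8-C8 and C2-Se9. In the calculation, 25% into the stretch of the path in which the bonds change, the electronic energy at B3LYP-D3(BJ)/def2-SVP in the gas phase stands at 7.8 kcal/mol above the minimum at the reactant end of the path; H8-O5 is 1.84 Å long (bond order 0.09), H8-C8 is 1.12 Å long (0.85), C2-Se9 is 2.36 Å long (0.65).

Where does the transition state lie on this path? The transition state comes at 56% of the stretch of the path in which the bonds change. How far have the three forming and breaking bonds come at that point? Early or late is judged here by the bond orders: on average the three forming and breaking bonds have come 45% of their way at the transition state (early under 40%, late over 60%), which makes it central; the place on the way, in per cent of the stretch, is a second measure. How high is the transition state? The calculation finds a barrier of 15.1 kcal/mol in electronic energy above the minimum at the reactant end of the path at B3LYP-D3(BJ)/def2-SVP in the gas phase. Beside it stands a barrier of 23.4 kcal/mol in electronic energy above the minimum at the reactant end of the path at ωB97M-V/def2-TZVP//B3LYP-D3(BJ)/def2-SVP in the gas phase.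

Do H8-C8 and H8-O5 change together or one after the other? Along the path H8-C8 and H8-O5 change together, and H8-C8 and H8-O5 are about equally far along at the transition state. At what point is each of the two half changed? H8-O5 is half changed at 57% of the stretch of the path in which the bonds change, and H8-C8 is half changed at 57% of that stretch. And where does C2-Se9 stand? C2-Se9 is half changed at 56% of that stretch, and at the transition state, C2-Se9 and H8-C8 are about equally far along. Along the path the bonds change in one stage.

Computed values for H8-O5, H8-C8 and C2-Se9 come next, beyond the transition state: 76% into the stretch of the path in which the bonds change, the electronic energy at B3LYP-D3(BJ)/def2-SVP in the gas phase stands at 3.6 kcal/mol above the minimum at the reactant end of the path; H8-O5 is 1.00 Å long (bond order 0.75), H8-C8 is 1.75 Å long (0.11), C2-Se9 is 2.70 Å long (0.13). At 76% of that stretch the path is not yet at its end: the energy there lies 13.5 kcal/mol above the minimum at the product end of the path. The step has a reaction energy of -9.9 kcal/mol in electronic energy between the minima at the two ends of the path at B3LYP-D3(BJ)/def2-SVP in the gas phase.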